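`COC(=O)O[CH:6]=[CH2:1].C1CC1[C:9](=[O:4])[O:8][OH:10]>>COC(=O)O[C@@H:6]1[CH2:1][O:10]1.C1CC1[C:9]([OH:4])=[O:8]`

`COC(=O)O[CH:6]=[CH2:1].Fc1cc(F)cc([C:9](=[O:4])[O:8][OH:10])c1>>COC(=O)O[C@H:6]1[CH2:1][O:10]1.Fc1cc(F)cc([C:9]([OH:4])=[O:8])c1`

Taken from left to right as drawn, the one reaction is an epoxidation of an alkene by a peracid (the Prilezhaev reaction) and so is the other.

The group on C9 is the single change between the two structures: a cyclopropyl ring in the cyclopropyl member, a 3,5-difluorophenyl ring in the 3,5-difluorophenyl member. The left-hand side of each reaction holds two molecules, an alkene and a peracid. The alkene is a vinyl carbonate: C1 is its terminal methylene carbon, and C6 bears the carbonate oxygen. In the peracid, C9 carries the doubly bonded O4 and the singly bonded O8, and O8 is linked through O10 to H10. The right-hand side of each reaction holds an epoxide, which is a three-membered ring, and a carboxylic acid. The epoxide ring consists of C1, C6 and O10. In both members, the new bonds are C1-O10, C6-O10 and H10-O4, while O10-H10 and O10-O8 are gone. C1-C6 drops to a single bond, C9-O4 drops to a single bond, and O8-C9 rises to a double bond. The changed group is bonded directly to C9, an atom whose bonds to O4 and O8 change, and it stands there on both sides. On the left-hand side, O8 links C9 to O10. On the right-hand side, the changed group belongs to the carboxylic acid, and the epoxide does not contain it.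

Both reaction energies are defined alike: the difference between the separate, relaxed molecules of the two sides, with the left-hand side subtracted; which member has the lower, that is the more negative, reaction energy is said only for differences above 1.0 kcal/mol; what is compared throughout is the electronic reaction energy in the gas phase; the same structures, those optimised at B3LYP-D3(BJ)/def2-SVP, are used at both levels.

At B3LYP-D3(BJ)/def2-SVP the cyclopropyl member shows a reaction energy of -48.1 kcal/mol, the 3,5-difluorophenyl member one of -49.5 kcal/mol; the difference comes to 1.4 kcal/mol, and the lower value belongs to the 3,5-difluorophenyl member.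

The cyclopropyl member's reaction energy at ωB97M-V/def2-TZVP amounts to -50.5 kcal/mol, the 3,5-difluorophenyl member's to -51.8 kcal/mol; the difference comes to 1.3 kcal/mol, and the lower value belongs to the 3,5-difluorophenyl member.

On paper, the 3,5-difluorophenyl member's reaction forwards and the cyclopropyl member's backwards add up to an exchange, whose energy is the 3,5-difluorophenyl member's reaction energy less the cyclopropyl member's.

The shifts from B3LYP-D3(BJ)/def2-SVP to ωB97M-V/def2-TZVP are -2.4 kcal/mol (the cyclopropyl member) and -2.3 kcal/mol (the 3,5-difluorophenyl member); the difference reads -1.4 kcal/mol at B3LYP-D3(BJ)/def2-SVP and -1.3 kcal/mol at ωB97M-V/def2-TZVP and so changes by 0.1 kcal/mol.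

Within the class (570 counted pairs from 412 reactions), by size, reaction energies shift by 1.8 kcal/mol in the median and differences change by 0.2 kcal/mol; eight in ten differences change by no more than 0.5 kcal/mol; 314 pairs can be ranked at B3LYP-D3(BJ)/def2-SVP, and at ωB97M-V/def2-TZVP the ranking is unchanged in 289, reversed in none and lost, as too close, in 25; this pair was itself counted.

Given a further pair from this class, take the difference at ωB97M-V/def2-TZVP to be its value at B3LYP-D3(BJ)/def2-SVP: within 0.5 kcal/mol of that value eight times out of ten; in 289 of the 314 ranked pairs the lower member stays the same; for a single reaction energy the median shift is 1.8 kcal/mol, two times the difference's 0.2 kcal/mol or more; whether either level is right in itself, these counts do not say.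

Carried over unchanged, this pair's difference would be off by 0.1 kcal/mol, within the 0.5 kcal/mol allowed; and the 3,5-difluorophenyl member keeps the lower reaction energy from B3LYP-D3(BJ)/def2-SVP to ωB97M-V/def2-TZVP.

How often such an estimate holds was counted on some computed cases of the class; for further cases it may hold less often.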